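Start with what the forecaster could see: two structures, the bonds that change, the level and the medium. It saw no number from the calculation. You stand where it stood, so take a look at the reaction: `C/[CH:8]=[C:9](/C)N.N[CH2:7][CH:1]=O>>C[C@H:8]([C@:9](C)(N)[CH:1]=O)[CH2:7]N`. Partner A is `N[CH2:7][CH:1]=O`, which bears C1 and C7, and partner B is `C/[CH:8]=[C:9](/C)N`, which bears C8 and C9.

What changes in the drawing? C7-C1 breaks, so the formyl carbon C1 parts from the aminomethyl carbon C7. C7-C8 forms, C1-C9 forms, and C9-C8 drops to a single bond. The four atoms C1, C7, C8 and C9 make up the ring of the transition state.

What might you make of that from the structures alone? The forecaster reasoned that trading one single bond and one pi bond for two new single bonds across this ring would be orbitally unfavorable. It argued that the substituents would make matters worse. C8 should be the nucleophilic end of the double bond, and C9 should be the electrophilic end. The forecaster judged that electrophilic C1 would have to bond to electrophilic C9, which it thought a mismatch of polarity. It reasoned that neither amino group could stabilize such a transition state. The forecaster concluded that the barrier would carry both penalties.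

And the geometry? The forecaster pictured both forming bonds partly made and the breaking bond partly broken at the saddle point. It expected C1-C9 to be somewhat further along than C7-C8 because C1 would be the more polarizable carbon. The forecaster concluded that the transition state would sit midway along the path.

Now to the calculation. How high is the climb? Energies are given in electronic energy at ωB97M-V/def2-TZVP//B3LYP-D3(BJ)/def2-SVP in the gas phase, unless something else is named, and a barrier is counted from the complex of the two partners. For the whole step you get a -13.1 kcal/mol reaction energy in electronic energy between the minima at the two ends of the path at ωB97M-V/def2-TZVP//B3LYP-D3(BJ)/def2-SVP in the gas phase. The saddle point carries a single imaginary frequency of 734i cm-1. To reach it, the calculation finds a 66.9 kcal/mol barrier in electronic energy above the complex of the two partners at ωB97M-V/def2-TZVP//B3LYP-D3(BJ)/def2-SVP in the gas phase. The blind forecast of 62.0 kcal/mol for the barrier in electronic energy above the complex of the two partners at ωB97M-V/def2-TZVP//B3LYP-D3(BJ)/def2-SVP in the gas phase was 4.9 kcal/mol too low.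

What about the forming bonds? The optimised structure has C7-C8 at 2.34 Å at the transition state. The forecast of 2.20 Å for C7-C8 was 0.14 Å too short, which counts as a hit. Now take the bond to the formyl carbon: the same structure has C1-C9 at 1.65 Å. The forecast of 2.05 Å for C1-C9 was 0.40 Å too long.

Where do these two bonds end up? You find C7-C8 at 1.54 Å at the product end of the path and C1-C9 at 1.53 Å. And the bond that breaks? It runs from C7-C1 at 1.52 Å at the reactant end of the path to C7-C1 at 1.97 Å at the transition state.

How far has each bond come? Charges are IAO charges and bond orders are Wiberg bond orders in the IAO basis, at B3LYP-D3(BJ)/def2-SVP. The saddle point has a C7-C8 bond order of 0.26 at the transition state, a C1-C9 bond order of 0.71 and a C7-C1 bond order of 0.50. C7-C8 has covered 26% of the way to its product bond order. For the bond to the formyl carbon, C1-C9 has covered 75% of the way to its product bond order. C7-C1 has covered 49% of the way to its product bond order. On average the three forming and breaking bonds stand at 50% of their change in bond order. The blind forecast that the transition state would be central holds: the transition state is central.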